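I start with what is drawn. `[BH3-:3][NH3+:5].COC[N:2]=[C:4](C)C>>[BH2:3][NH2:5].COC[NH:2][CH:4](C)C` On the left stands a boron joined to a nitrogen. B3 carries H3 and two further hydrogens, and it has a formal minus charge. N5 carries H5 and two further hydrogens, and it has a formal plus charge. The partner is an imine. N2 is double-bonded to C4. C4 bears two methyl groups. N2 bears a methylene group, and that methylene is joined to a methoxy group.

The step drawn here, read from left to right, is a transfer of two hydrogens from an amine borane to an imine.

Now I read the right side. There, the former H5 is bonded to N2 and the former H3 is bonded to C4. B3 and N5 have lost one hydrogen each, and each keeps two. So H5-N2 forms and H3-C4 forms. H5-N5 breaks and B3-H3 breaks. That is my list: two bonds form and two break. C4-N2 drops to a single bond.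

Before any number I fix my terms. Barriers are counted from the complex of the two partners; unless something else is named they are given in electronic energy, in the gas phase, at B3LYP-D3(BJ)/def2-SVP. The bond orders are of Wiberg's kind, in the IAO basis.

Three things stay open for me: where the transition state lies, how high it stands, and how far the four bonds have come there. I begin with H5 and H3 and the four bonds they belong to. 24% into the stretch of the path in which the bonds change, the electronic energy at B3LYP-D3(BJ)/def2-SVP in the gas phase stands at 14.2 kcal/mol above the complex of the two partners; H5-N2 is 1.56 Å long (bond order 0.20), H3-C4 is 1.82 Å long (0.10), H5-N5 is 1.08 Å long (0.70), B3-H3 is 1.23 Å long (0.85).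

Where does the transition state lie? The transition state comes at 38% of the stretch of the path in which the bonds change.

How high does it stand? The calculation gives a barrier of 19.7 kcal/mol in electronic energy above the complex of the two partners at B3LYP-D3(BJ)/def2-SVP in the gas phase. Beside it stands a barrier of 24.1 kcal/mol in electronic energy above the complex of the two partners at ωB97M-V/def2-TZVP//B3LYP-D3(BJ)/def2-SVP in the gas phase.

What do H5-N2, H3-C4, H5-N5 and B3-H3 look like there? 38% into the stretch of the path in which the bonds change, the electronic energy at B3LYP-D3(BJ)/def2-SVP in the gas phase stands at 19.7 kcal/mol above the complex of the two partners; H5-N2 is 1.29 Å long (bond order 0.44), H3-C4 is 1.58 Å long (0.29), H5-N5 is 1.28 Å long (0.46), B3-H3 is 1.33 Å long (0.64).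

How far have these four bonds come at that point? The four forming and breaking bonds have made 39% of their change in bond order at the transition state, on average: by that measure (under 40% early, over 60% late) it is early; where it lies on the way, in per cent of the stretch, is another measure.

At H5 I set H5-N5 beside H5-N2. At the transition state, H5-N5 and H5-N2 are about equally far along. At H3 I set B3-H3 beside H3-C4. At the transition state, B3-H3 and H3-C4 are about equally far along. Along the path the bonds change in one stage.

I read H5-N2, H3-C4, H5-N5 and B3-H3 once more. 98% into the stretch of the path in which the bonds change, the electronic energy at B3LYP-D3(BJ)/def2-SVP in the gas phase stands at 9.4 kcal/mol below the complex of the two partners; H5-N2 is 1.02 Å long (bond order 0.88), H3-C4 is 1.12 Å long (0.85), H5-N5 is 2.20 Å long (0.03), B3-H3 is 1.88 Å long (0.08).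

At 98% of that stretch the path is not yet at its end: the energy there lies 9.7 kcal/mol above the minimum at the product end of the path. The whole path carries a -19.1 kcal/mol reaction energy in electronic energy between the minima at the two ends of the path at B3LYP-D3(BJ)/def2-SVP in the gas phase.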